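The forecaster saw the structures, the bonds that change, the level, the medium and what was asked; it saw no number of the calculation. The step as drawn is `C[c:8]1nc[cH:2][n:9][n:6]1.C[C:7]#[C:1]Br>>C[c:8]1nc[cH:2][c:7](C)[c:1]1Br.[N:9]#[N:6]`. The step drawn here, read from left to right, is a Diels-Alder reaction of a triazine or pyridazine with an alkyne in which dinitrogen leaves in the same kinetic step. From the saddle point the path followed at this level leads down to the aromatic ring and N2 and passes the bicyclic adduct's geometry without stopping at a minimum.

Of the two molecules, partner A is `C[c:8]1nc[cH:2][n:9][n:6]1`, which bears C2, N6, C8 and N9, and partner B is `C[C:7]#[C:1]Br`, which bears C1 and C7. Partner A is a six-membered ring with three nitrogens. N6 and N9 are bonded to each other. N6 is joined to C8, which carries a methyl group, and N9 is joined to C2, which carries a hydrogen. Partner B is an alkyne with a methyl group on C7 and a bromine on C1. Two bonds form, C8-C1 and C2-C7, and two break, C8-N6 and N9-C2. N6 and N9 leave as dinitrogen, and a new ring remains that holds C1 and C7.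

The forecaster reasoned that partner A would act as an electron-poor diene and would want an electron-rich partner. It expected the methyl group on C7 to be a weak donor and the bromine on C1 to withdraw weakly, so the alkyne should be only moderately activated. It guessed a figure for the barrier from that activation. The forecaster expected the methyl group on C8 to hinder that end and to push electron density onto it, so C2-C7 should be the shorter and more advanced of the new bonds. The forecaster thought that C8-N6 would stay essentially a ring bond and would be only slightly stretched, since nitrogen loss should come behind the formation of the new bonds. The forecaster concluded that the transition state would be early, given a large exothermicity and ring bonds that should be barely perturbed.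

For the energies, unless something else is named, an energy here is an electronic energy at ωB97M-V/def2-TZVP on geometries from B3LYP-D3(BJ)/def2-SVP in the gas phase, and a barrier is counted from the separated molecules. The calculation arrives at a barrier of 25.8 kcal/mol in electronic energy above the separated molecules at ωB97M-V/def2-TZVP//B3LYP-D3(BJ)/def2-SVP in the gas phase. The blind forecast of 26.0 kcal/mol for the barrier in electronic energy above the separated molecules at ωB97M-V/def2-TZVP//B3LYP-D3(BJ)/def2-SVP in the gas phase came out 0.2 kcal/mol too high, which counts as a hit. The balance of the whole step is a reaction energy in electronic energy between the separate, relaxed molecules of the two sides at ωB97M-V/def2-TZVP//B3LYP-D3(BJ)/def2-SVP in the gas phase that comes to -104.7 kcal/mol.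

The geometry of the transition state comes next. The optimised structure has C2-C7 measuring 2.17 Å at the transition state, against C2-C7 measuring 1.40 Å at the product end of the path. The blind forecast of 2.22 Å for C2-C7 at the transition state came out 0.05 Å too long, which counts as a hit. For the other new bond, C8-C1 at the transition state, 2.30 Å, is longer than C2-C7, 2.17 Å.

In the ring of partner A the path runs from C8-N6 measuring 1.34 Å at the reactant end of the path to C8-N6 measuring 1.39 Å at the transition state. The forecast of 1.37 Å for C8-N6 came out 0.02 Å too short, which counts as a hit. The other breaking bond starts from N9-C2 measuring 1.33 Å at the reactant end of the path. At the saddle of the path, C8-N6 at the transition state, 1.39 Å, and N9-C2, 1.38 Å, are about the same.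

Bond orders give a second view of the same structure, and by bond order is meant the Wiberg bond order in the IAO basis, by charge the IAO charge, at B3LYP-D3(BJ)/def2-SVP. The bond order of C8-C1 at the transition state, 0.29, and that of C2-C7, 0.33, are about the same, and the bond order of C8-N6 at the transition state, 1.22, and that of N9-C2, 1.26, are about the same. Beside them the calculation has N6-N9 with a bond order of 1.61 at the transition state and C1-C7 with a bond order of 2.38. Between the two molecules the computed structure carries a net charge of -0.01 e on partner A at the transition state and a net charge of 0.01 e on partner B at the transition state.

How far has each bond come? On the new carbon-carbon bonds, C8-C1 has covered 21% of the way to its product bond order at the transition state, and C2-C7 has covered 24% of the way to its product bond order. In this pair, C2-C7 and C8-C1 are about equally far along at the transition state. Among the ring bonds, C8-N6 has covered 15% of the way to its product bond order at the transition state, and N9-C2 has covered 16% of the way to its product bond order. Here too, N9-C2 and C8-N6 are about equally far along at the transition state. As for the sequence, along the path C8-N6 lags behind C2-C7, and along the path N9-C2 lags behind C8-C1. In outline, the path runs in two stages through a single transition state, with no minimum between them. The four forming and breaking bonds have made 19% of their change in bond order on average at the transition state. The blind forecast that the transition state would be early holds: the transition state is early.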